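`C[N+:5](C)([CH2-:7])[CH2:3][CH2:1]CC#N`

Two methyl groups sit on the positively charged nitrogen N5 of the ylide `[CH2-:7][N+:5](C)(C)[CH2:3][CH2:1]CC#N`, and N5 also carries the negatively charged methylene carbon C7 and the methylene carbon C3. C3 is bonded to C1, which bears H1, a second hydrogen and a cyanomethyl group. The reaction as drawn is `C[N+:5](C)([CH2-:7])[CH2:3][CH2:1]CC#N>>C[N:5](C)[CH3:7].N#CC[CH:1]=[CH2:3]`. As drawn, from left to right, this step is an alpha',beta elimination of a free ammonium ylide over five centres, the ylide carbon taking the beta hydrogen, giving an alkene and a tertiary amine. Three drawn bonds change: the H1-C1 bond breaks, the H1-C7 bond forms and the C3-N5 bond breaks. In the alkene `[CH2:3]=[CH:1]CC#N`, C1-C3 rises to a double bond; C1 now bears one hydrogen and the cyanomethyl group, and C3 is a terminal methylene. In the amine `C[N:5](C)[CH3:7]`, C7 is a methyl group and N5 is neutral, with three methyl groups. One level throughout, B3LYP-D3(BJ)/def2-SVP, gas phase, geometries and harmonic frequencies included; in this class one molecule passes through the saddle point; each barrier is taken from the reactant at its lowest located minimum. At absolute zero the vibrations still hold energy, the zero-point energy; its change up to the saddle point corrects the electronic barrier. The electronic barrier of this step, 6.9 kcal/mol, becomes 5.7 kcal/mol with zero-point energy: the correction amounts to -1.2 kcal/mol. -3.2 kcal/mol is the median correction over 35 of the class's steps, and -4.0 kcal/mol to -1.6 kcal/mol holds four in five of them; the step told here lies over that range. To estimate a further step of this class, take 3.2 kcal/mol off its electronic barrier and expect to be within 1.6 kcal/mol, as for at least four in five counted steps. On this step the rule predicts 3.7 kcal/mol, the calculation finds 5.7 kcal/mol, 2.0 kcal/mol away, outside the margin.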